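Look at the groups on the reacting atoms: `CC(=O)[CH:6]=[N+:4]=[N-:2].CS[C:9](C)=[CH2:8]>>CS[C@@:9]1(C)[N:2]=[N:4][C@@H:6](C(C)=O)[CH2:8]1`.

As drawn, from left to right, this step is a 1,3-dipolar cycloaddition of a diazo compound to an alkene.

What does C6 carry in the diazo compound, `CC(=O)[CH:6]=[N+:4]=[N-:2]`? You find one hydrogen and an acetyl group, whose carbonyl carbon is bonded directly to C6. C6 is double-bonded to N4, which bears a formal positive charge, and N4 is bonded to N2, which bears a formal negative charge. And the alkene, `[CH2:8]=[C:9](C)SC`? Its double bond joins C8, a methylene end with two hydrogens, to C9, and C9 carries a methyl group and a methylsulfanyl group, attached through sulfur. Now read the product, `CS[C@:9]1(C)[CH2:8][C@H:6](C(C)=O)[N:4]=[N:2]1`. It is a ring of five atoms, running C6, N4, N2, C9, C8 and back to C6, with N2 and N4 doubly bonded to each other and no formal charge anywhere. Which bonds are new? You can point to two: C6-C8 forms, and N2-C9 forms. What has become of the double bonds at C6 and C8? C6-N4 drops to a single bond, and C8-C9 drops to a single bond. Each of C6 and C9 is a stereocentre in the product as drawn.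

The geometries come from B3LYP-D3(BJ)/def2-SVP and stay the same at both levels; reaction energies are differences between the separate, relaxed molecules of the two sides; electronic energies in the gas phase are used throughout.

For this step the calculation gives a reaction energy of -20.6 kcal/mol at B3LYP/def2-SVP and of -29.1 kcal/mol at B3LYP-D3(BJ)/def2-SVP: the reaction energy shifts by -8.5 kcal/mol.

In this class, with 719 steps counted, the shift has a median of -7.8 kcal/mol, eight of ten from -9.7 kcal/mol to -6.3 kcal/mol; among those counted, this step lies inside that span.

For a further step of this class, take 7.8 kcal/mol off the value at B3LYP/def2-SVP, and the result estimates that step's reaction energy at B3LYP-D3(BJ)/def2-SVP, usually to within 1.9 kcal/mol (how far that span reaches from its median); the margin tells how well the one level can stand in for the other in this class, not how accurate either is.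

Worked on this step, -20.6 kcal/mol less 7.8 kcal/mol makes -28.4 kcal/mol; the value computed at B3LYP-D3(BJ)/def2-SVP is -29.1 kcal/mol; the two values lie 0.7 kcal/mol apart, inside the margin.

How often such an estimate holds was counted on some computed cases of the class; for further cases it may hold less often.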